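In `N[C:9](=O)[NH:4]O[C:7](O)=[O:2]`, C9 and C7 are two carbonyl carbons, linked through N4 and an unlabelled oxygen. C9 bears an amino group and a doubly bonded oxygen, and it is joined to N4. N4 bears one hydrogen and the linking oxygen, which connects it to C7. C7 has three oxygens around it: the linking oxygen, a hydroxyl oxygen and the doubly bonded O2. The step leads from this molecule to `N[C:9](=O)[O:2][C:7]1(O)O[NH:4]1`. The steps of its class are taken from two public data sets and computed anew: those in which the same pattern of bonds between the same elements forms, breaks and changes in order.

Four bonds among N4, C7, O2 and C9 change in this step. N4 starts on C9 and ends on C7: the N4-C9 bond breaks and the N4-C7 bond forms. O2 starts on C7 alone and ends between C7 and C9: the C9-O2 bond forms, and the C7-O2 bond drops to a single bond. At the saddle point the reacting atoms form a ring of four atoms. The linking oxygen has no bond on the list of changes, and it stays attached to both N4 and C7. The amino group and the carbonyl oxygen on C9, the hydroxyl group on C7 and the hydrogen on N4 also stay where they are drawn.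

New in the product is a three-membered ring made of C7, N4 and the linking oxygen. C7 now bears the hydroxyl group and O2 besides its two ring partners, and O2 joins C7 to C9. N4 bears its hydrogen and has only ring atoms as its other neighbours.

On geometries from B3LYP-D3(BJ)/def2-SVP throughout: electronic energies in the gas phase, with barriers from the minimum at the reactant end of the path. The barrier of this step: 70.4 kcal/mol at M06-2X/def2-TZVP; 69.4 kcal/mol at ωB97M-V/def2-TZVP; the move, -1.0 kcal/mol. For that change the class's median is -0.6 kcal/mol over 96 steps computed alike; eight of ten lie between -2.4 kcal/mol and +0.5 kcal/mol; this step lies inside that span. For a next step of this class computed alike: add the class's median to the barrier at M06-2X/def2-TZVP and allow for 1.8 kcal/mol: in eight of ten or more of these steps the sum lay that near the barrier at ωB97M-V/def2-TZVP. For this step too the sum came within the allowance: 69.8 kcal/mol, 0.4 kcal/mol from its barrier at ωB97M-V/def2-TZVP; without the median added the miss is 1.0 kcal/mol; this step is itself among the 96 steps counted.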